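The bonds that have to be broken or made double carry their labels in `C[C@@H:6]1[N:3](O)[C:2](=O)[C@H:1]1N>>C/[CH:6]=[CH:1]/N.O=[C:2]=[N:3]O`: C1-C2, C6-N3, C1-C6 and N3-C2. The steps classed with this one are steps that start from one molecule, taken from two public data sets and computed anew; they share one pattern of bonds with it: a carbon-carbon bond breaks, a carbon-nitrogen bond breaks, a carbon-carbon single bond becomes a double bond and a carbon-nitrogen single bond becomes a double bond. The class takes in which changing bonds share an atom and leaves out all else in a structure; in size the members go up to 9 non-hydrogen atoms.

What is the starting molecule? `C[C@H:6]1[C@H:1](N)[C:2](=O)[N:3]1O` is a beta-lactam: C1, C2, N3 and C6, bonded in that sequence, close a four-membered ring.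

What sits on the reacting atoms? C2 is the carbonyl carbon of the lactam and carries the oxygen outside the ring. N3 carries a hydroxyl group. C1 carries an amino group and a hydrogen, and C6 carries a methyl group and a hydrogen.

Which bonds change? C1-C2 breaks and C6-N3 breaks. These two bonds stand opposite each other in the ring, and the molecule comes apart into two fragments. C1-C6 rises to a double bond, and N3-C2 rises to a double bond.

What comes out? Two molecules result. `C/[CH:6]=[CH:1]/N` is an enamine, with the amino group on C1 and the methyl group on C6 drawn trans across its new double bond. `O=[C:2]=[N:3]O` is a hydroxy isocyanate, in which C2 is doubly bonded to both its oxygen and N3.

The two barriers told here count from the minimum at the reactant end of the path; in this class one molecule passes through the saddle point; all at B3LYP-D3(BJ)/def2-SVP in the gas phase, the geometries and harmonic frequencies too. The energy that vibrations keep at absolute zero, the zero-point energy, differs between starting point and saddle point: that difference is added to the electronic barrier. This step's barrier: 42.3 kcal/mol in electronic energy, 39.8 kcal/mol with zero-point energy; the correction is -2.5 kcal/mol. 77 steps counted for the class: a median correction of -3.1 kcal/mol, four in five between -3.9 kcal/mol and -1.9 kcal/mol; this step's correction lies inside that range. For a further step of the class: its electronic barrier less 3.1 kcal/mol, margin 1.2 kcal/mol: enough in at least four of five counted steps. For this step the median correction gives 39.2 kcal/mol, the computed barrier 39.8 kcal/mol: a gap of 0.6 kcal/mol, inside the margin.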